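A: In `C[SiH:7](C)[C:1](C1CCCC1)=[O:6]>>C[SiH:7](C)[O:6][C:1]C1CCCC1`, Si7-O6 has to form and Si7-C1 has to break.

B: What else changes in the drawing?

A: C1-O6 drops to a single bond. Silicon keeps its two methyl groups and its hydrogen, and C1 keeps the five-membered carbon ring. On the right, C1 has two neighbours: O6 and a ring carbon.

B: So the silicon moves across from C1 to O6. What do we call the step?

A: The step drawn here, read from left to right, is a 1,2-shift of silicon from carbon to oxygen in an acylsilane.

B: Where do the structures of the path come from?

A: The saddle point and the minima on both sides were optimised at B3LYP-D3(BJ)/def2-SVP in gas phase. Every other level here is a single point on those geometries.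

B: Then three things are open. How far does each of the other levels lie from the geometry's own level? How high is the barrier at each? And what does each give for the reaction energy?

A: Let us take the shifts, then the barriers. Energies are given in electronic energy at B3LYP-D3(BJ)/def2-SVP in the gas phase, unless something else is named, and a barrier is counted from the reactant at its lowest located minimum.

B: Begin with the level that differs from the geometry's own by its basis set alone. What happens to the barrier there?

A: With B3LYP-D3(BJ)/def2-SVP as the reference, B3LYP-D3(BJ)/6-31G(d)//B3LYP-D3(BJ)/def2-SVP gives a barrier, counted from the reactant at its lowest located minimum, that is 2.4 kcal/mol lower, in electronic energy in the gas phase.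

B: Now keep that basis set and take the level that lacks the dispersion term.

A: With B3LYP-D3(BJ)/def2-SVP as the reference, B3LYP/6-31G(d)//B3LYP-D3(BJ)/def2-SVP gives a barrier, counted from the reactant at its lowest located minimum, that is 4.6 kcal/mol lower, in electronic energy in the gas phase.

B: And the other functional on that basis set?

A: With B3LYP-D3(BJ)/def2-SVP as the reference, M06-2X/6-31G(d)//B3LYP-D3(BJ)/def2-SVP gives a barrier, counted from the reactant at its lowest located minimum, that is 5.0 kcal/mol lower, in electronic energy in the gas phase.

B: Now the barriers themselves, in the same order, starting from the geometry's own level. How high is the saddle point there?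

A: The calculation has a barrier of 37.4 kcal/mol in electronic energy above the reactant at its lowest located minimum at B3LYP-D3(BJ)/def2-SVP in the gas phase.

B: And with the basis set changed?

A: Here the step carries a barrier of 35.0 kcal/mol in electronic energy above the reactant at its lowest located minimum at B3LYP-D3(BJ)/6-31G(d)//B3LYP-D3(BJ)/def2-SVP in the gas phase.

B: And the level that lacks the dispersion term?

A: That level yields a barrier of 32.8 kcal/mol in electronic energy above the reactant at its lowest located minimum at B3LYP/6-31G(d)//B3LYP-D3(BJ)/def2-SVP in the gas phase.

B: And the other functional?

A: The last entry is a barrier of 32.4 kcal/mol in electronic energy above the reactant at its lowest located minimum at M06-2X/6-31G(d)//B3LYP-D3(BJ)/def2-SVP in the gas phase.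

B: That leaves the product. Where does it stand against the reactant, level by level?

A: We start again from the geometry's own level, with a reaction energy in electronic energy between the reactant and the product, each at its lowest located minimum at B3LYP-D3(BJ)/def2-SVP in the gas phase that comes to 31.9 kcal/mol. Next comes a reaction energy in electronic energy between the reactant and the product, each at its lowest located minimum at B3LYP-D3(BJ)/6-31G(d)//B3LYP-D3(BJ)/def2-SVP in the gas phase that comes to 31.3 kcal/mol. The level that lacks the dispersion term yields a reaction energy in electronic energy between the reactant and the product, each at its lowest located minimum at B3LYP/6-31G(d)//B3LYP-D3(BJ)/def2-SVP in the gas phase that comes to 28.3 kcal/mol. The other functional closes the series with a reaction energy in electronic energy between the reactant and the product, each at its lowest located minimum at M06-2X/6-31G(d)//B3LYP-D3(BJ)/def2-SVP in the gas phase that comes to 28.1 kcal/mol.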